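Notes to self on the ring closure of `Cl[C:7]#[N+:5][O-:3]` with `COC(=O)[C:2]#[C:6]C(F)(F)F`, which ends at `COC(=O)[c:2]1[c:7](Cl)[n:5][o:3][c:6]1C(F)(F)F`.

What the drawings show. In the three-atom partner, C7 carries the chlorine and is triply bonded to N5; N5 has the formal positive charge and O3 the formal negative one. In the alkyne, C2 carries the methyl ester group and C6 carries the trifluoromethyl group. In the product, C7 is joined to C2 and O3 is joined to C6, so the chlorine ends up next to the ester carbon of the ring, and the ring oxygen next to the carbon with the trifluoromethyl group. The product ring has five members as drawn.

Bond bookkeeping: C7-C2 forms and O3-C6 forms. Inside the two partners, C7-N5 and C2-C6 are drawn as triple bonds at the start and as ring bonds in the product. Nothing breaks outright. The reacting atoms C7, N5, O3, C6 and C2 make a ring of five atoms at the transition state.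

Questions to carry along the path. How high is the barrier? Where on the path does the transition state lie? How do the two new bonds stand relative to each other at the saddle point? Is there one stage of bond change or several?

Conventions, so I do not mix things up when I reread this: energies are given in electronic energy at B3LYP-D3(BJ)/def2-SVP in the gas phase, unless something else is named, and a barrier is counted from the complex of the two partners. Also, the charges are IAO charges and the bond orders are of Wiberg's kind, in the IAO basis.

Start at the reactant end and look at the two gaps that have to close, carbon to carbon and oxygen to carbon. In the calculation, at 3% of the stretch of the path in which the bonds change the electronic energy at B3LYP-D3(BJ)/def2-SVP in the gas phase is 6.8 kcal/mol above the complex of the two partners, with C7-C2 at 2.58 Å (bond order 0.07), O3-C6 at 2.45 Å (0.08).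

Next thing to locate is the top of the profile. On the computed path, the transition state lies at 23% of the stretch of the path in which the bonds change. As for its character, judged by how far the bond changes have come, the transition state is early. The climb itself comes out as a barrier in electronic energy above the complex of the two partners at B3LYP-D3(BJ)/def2-SVP in the gas phase that comes to 9.1 kcal/mol. A single-point check on the same geometries has a barrier in electronic energy above the complex of the two partners at ωB97M-V/def2-TZVP//B3LYP-D3(BJ)/def2-SVP in the gas phase that comes to 10.6 kcal/mol.

Now the two new bonds at the saddle point: C7-C2 and O3-C6 are about equally far along at the transition state. For the midpoint of each bond's own change, C7-C2 is half changed at 51% of the stretch of the path in which the bonds change, and O3-C6 is half changed at 57% of that stretch. On the number of stages, along the path the bonds change in one stage.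

Last, go past the saddle point toward the product end and look at the same two contacts again, now within the closing five-membered ring, and at where the energy stands relative to the starting complex. There, at 76% of the stretch of the path in which the bonds change the electronic energy at B3LYP-D3(BJ)/def2-SVP in the gas phase is 33.7 kcal/mol below the complex of the two partners, with C7-C2 at 1.66 Å (bond order 0.96), O3-C6 at 1.72 Å (0.83).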